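Which bonds have to be made, and which give up order, in `O=[C:1]=[CH:4]F.C1CC1[CH:6]=[O:8]>>O=[C:1]1[C@H:4](F)[C@H:6](C2CC2)[O:8]1`? Two bonds form, C4-C6 and C1-O8. Two others drop to single bonds, C4-C1 and C6-O8. No bond breaks outright, as you can check by walking through the atoms one by one.

What are the molecules? On the left stands `O=[C:1]=[CH:4]F`, a ketene with C1 as its central carbon. Beside it stands `C1CC1[CH:6]=[O:8]`, an aldehyde with C6 as its carbonyl carbon and O8 as its carbonyl oxygen. On the right stands `O=C1O[C@@H](C2CC2)[C@H]1F`, which holds a four-membered ring.

As drawn, from left to right, this step is a [2+2] cycloaddition of a ketene with a carbonyl compound to a beta-lactone.

Now take the reacting atoms one at a time. What does C1 carry? On the left it has a double bond to C4 and a double bond to an oxygen that bears no label. That oxygen stays on C1 and ends as the carbonyl oxygen of the lactone. On the right C1 has a single bond to C4 and a new bond to O8.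

What does C4 carry? It bears a fluorine atom and one hydrogen, and both stay on it. On the left C1 is its one carbon neighbour. On the right it has C6 as well.

And C6? It bears one hydrogen and the cyclopropyl group, and both stay on it. None of the bonds inside the cyclopropyl group changes. On the right C6 has a new bond to C4 and a single bond to O8.

What about O8? On the left it is joined to C6 alone, by a double bond. On the right it is the ring oxygen, joined to C6 and to C1 by single bonds.

Go round the ring of the product and you meet C1, C4, C6, O8 and then C1 again. The fluorine atom and the cyclopropyl group end on neighbouring ring carbons, C4 and C6, and the product as drawn carries a stereo mark at each of them.

Now follow the path from the saddle point down to both ends: how far have C4-C6 and C1-O8 come at its top?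

A bond's progress is the share made of its change in Wiberg bond order from end to end of the path; the energies, electronic, in the gas phase, at B3LYP-D3(BJ)/def2-SVP, count from the complex of the two partners. This step's barrier is 18.9 kcal/mol and its reaction energy -35.2 kcal/mol. The saddle point has C4-C6 at 2.46 Å (bond order 0.29) and C1-O8 at 1.54 Å (bond order 0.68). The 342 steps of its class, computed alike, have a median of 34% for how far the two forming bonds have come at the saddle point, and eight of ten lie between 29% and 41%; here it is 47% on the mean: this step lies over the upper end of that span. These steps split at their median reaction energy, -30.7 kcal/mol: the more downhill half has its saddle points at a median of 32%, the other half at 36%: 4 points apart, the more downhill half the less far along, but step by step the tie is weak (a correlation of +0.33 between reaction energy and progress; under +0.50): in this class the two halves do not part clearly; this step is of the more downhill half. Its class beside two others computed alike, in the order of their median reaction energies; each gives that median and the median of how far the bonds have come at the saddle points: an epoxidation of an alkene by a peracid (the Prilezhaev reaction), 120 steps: -52.6 kcal/mol, 28%; this step's class, 342 steps: -30.7 kcal/mol, 34%; a loss of dinitrogen from a 2,5-disubstituted tetrazole to a nitrile imine, 74 steps: +20.4 kcal/mol, 68%. In this step's class the bonds have come within 7 points of the class's median in eight of ten or more of the steps: so much to allow for on a next step of the class.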